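Notes to self: silyl azide plus furyl alkyne. The azide `C[Si](C)(C)[N:7]=[N+:4]=[N-:9]` carries a trimethylsilyl group on N7, has N4 in the middle and ends in N9, which bears no substituent. The alkyne `c1coc([C:1]#[CH:3])c1` has the furan ring on C1, attached through the ring carbon next to oxygen, and a single hydrogen on C3. So each partner has one dressed end and one bare end: silicon on N7 against nothing on N9, the ring on C1 against hydrogen on C3.

Two ends can meet two ends in two ways, and both routes give a five-membered ring of three nitrogens and two carbons. Route one, the substituted carbon at substituted nitrogen path, pairs dressed with dressed: `C[Si](C)(C)[N:7]=[N+:4]=[N-:9].c1coc([C:1]#[CH:3])c1>>C[Si](C)(C)[n:7]1[n:4][n:9][cH:3][c:1]1-c1ccco1`. Here N7-C1 forms and N9-C3 forms, giving `C[Si](C)(C)n1nncc1-c1ccco1`, where the furan-bearing carbon sits directly on the silylated nitrogen. Route two, the substituted carbon at terminal nitrogen path, crosses the pairing: `C[Si](C)(C)[N:7]=[N+:4]=[N-:9].c1coc([C:1]#[CH:3])c1>>C[Si](C)(C)[n:7]1[n:4][n:9][c:1](-c2ccco2)[cH:3]1`. Now N7-C3 forms and N9-C1 forms, giving `C[Si](C)(C)[n:7]1[cH:3][c:1](-c2ccco2)[n:9][n:4]1`, where the furan-bearing carbon is bound to N9. Walking round the new ring gives N7, N4, N9, C3, C1 on route one and N7, N4, N9, C1, C3 on route two. Keep the labels straight: C3 meets N9 on route one and N7 on route two, and C1 the reverse.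

What would one bet on from the drawings alone? The forecaster reasoned that the furan ring would act as a donor. It reasoned that the alkyne's occupied orbital would then lean toward C3. The forecaster expected that N9 would be the accepting end of the azide, and route one would then have the orbital pairing on its side. It argued that the two orbital pairings would be nearly balanced for an alkyne like this one. Route one would also bring the furan ring right up against the broad trimethylsilyl group. On route two only the hydrogen on C3 would stand beside the silyl group. The forecaster judged that this close approach would decide between the routes. The forecaster expected that the substituted carbon at terminal nitrogen path would have the lower barrier.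

Energies are given in electronic energy at ωB97M-V/def2-TZVP//B3LYP-D3(BJ)/def2-SVP in the gas phase and a barrier is counted from the separated molecules, unless something else is named. The blind forecast that the substituted carbon at terminal nitrogen path would have the lower barrier does not hold: the barrier in electronic energy above the separated molecules at ωB97M-V/def2-TZVP//B3LYP-D3(BJ)/def2-SVP in the gas phase on the substituted carbon at terminal nitrogen path, 20.3 kcal/mol, and that on the substituted carbon at substituted nitrogen path, 20.0 kcal/mol, are about the same.

With both barriers on the page, go back to the geometry of each saddle point. On each route the reacting atoms form a ring of five atoms. Route one, then: the saddle point shows lengths of 2.21 Å for N7-C1 and 2.09 Å for N9-C3 at the transition state of the substituted carbon at substituted nitrogen path. The bond orders are of Wiberg's kind, in the IAO basis, at B3LYP-D3(BJ)/def2-SVP. In that measure, N7-C1 has made 22% of its change in bond order at the transition state of the substituted carbon at substituted nitrogen path, while N9-C3 has made 25% of its change in bond order. N9-C3 and N7-C1 are about equally far along at the transition state of the substituted carbon at substituted nitrogen path.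

Route two gets the same two questions. N9-C1 at the transition state of the substituted carbon at terminal nitrogen path, 2.24 Å, is longer than N7-C3, 2.12 Å. For the bond orders, N7-C3 has made 25% of its change in bond order at the transition state of the substituted carbon at terminal nitrogen path, and N9-C1 has made 22% of its change in bond order. At the transition state of the substituted carbon at terminal nitrogen path, N7-C3 and N9-C1 are about equally far along. Where on the path do these saddle points stand? The transition state is early in both paths.

Back to the energies, side by side. The barrier in electronic energy above the separated molecules at ωB97M-V/def2-TZVP//B3LYP-D3(BJ)/def2-SVP in the gas phase of the substituted carbon at substituted nitrogen path and that of the substituted carbon at terminal nitrogen path lie 0.3 kcal/mol apart, which counts as about the same. The substituted carbon at substituted nitrogen path and the substituted carbon at terminal nitrogen path lie too close to name a winner. Past the saddle points the ring is closed on each route, and the two products differ only in where the furan ring stands. On the product side, the reaction energy in electronic energy between the separate, relaxed molecules of the two sides at ωB97M-V/def2-TZVP//B3LYP-D3(BJ)/def2-SVP in the gas phase on the substituted carbon at terminal nitrogen path, -69.6 kcal/mol, is lower than that on the substituted carbon at substituted nitrogen path, -67.6 kcal/mol. One more pair to keep beside these: the barrier in electronic energy above the separated molecules at B3LYP-D3(BJ)/def2-SVP in the gas phase on the substituted carbon at substituted nitrogen path, 13.8 kcal/mol, is lower than that on the substituted carbon at terminal nitrogen path, 15.0 kcal/mol.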